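`CC(C)(C)[C:7]1=[CH:9][CH2:1][S:3](=O)(=O)[CH2:6]1>>CC(C)(C)[C:7]([CH:9]=[CH2:1])=[CH2:6].O=[S:3]=O`

`O=[S:3]1(=O)[CH2:1][CH:9]=[CH:7][CH2:6]1>>O=[S:3]=O.[CH2:1]=[CH:9][CH:7]=[CH2:6]`

Each of the two reactions drawn here, read from left to right, is a cheletropic loss of sulfur dioxide from a 3-sulfolene to a diene.

What stays the same in both reactions is a five-membered ring of one sulfur and four carbons. The sulfur, S3, carries two oxygens and is bonded to the methylene carbons C1 and C6. C1 is bonded to C9, C6 is bonded to C7, and C9 and C7 share the one carbon-carbon double bond of the ring. In each reaction C1-S3 and C6-S3 break, and both links from the ring to the sulfur are gone. C1-C9 rises to a double bond, C7-C6 rises to a double bond, and C9-C7 drops to a single bond. The one group that is changed stands on C7: the tert-butyl member carries a tert-butyl group there, and the hydrogen member carries a hydrogen. C7 has no bond to sulfur. It stands next to C6, an atom that loses its bond to S3, and two bonds away from C1. The products of each reaction are sulfur dioxide, with S3 still holding its two oxygens, and an open-chain diene running C1, C9, C7, C6. The hydrogen member gives butadiene, and the tert-butyl member gives butadiene with a tert-butyl group on the inner carbon C7.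

At 1.0 kcal/mol or less a gap counts as too close to call; the kind of energy and the medium stay the same throughout: electronic energy, in the gas phase; each structure is the one optimised at B3LYP-D3(BJ)/def2-SVP, whatever the level of its energy; for either member a barrier is the height above the reactant at its lowest located minimum. At B3LYP-D3(BJ)/def2-SVP the barrier is 20.9 kcal/mol for the tert-butyl member and 19.3 kcal/mol for the hydrogen member: the two lie 1.6 kcal/mol apart, and the hydrogen member has the lower barrier. At B3LYP-D3(BJ)/def2-TZVP the calculation gives 27.0 kcal/mol for the tert-butyl member and 24.8 kcal/mol for the hydrogen member; between the two lies a gap of 2.2 kcal/mol, the hydrogen member being the lower. From B3LYP-D3(BJ)/def2-SVP to B3LYP-D3(BJ)/def2-TZVP the tert-butyl member's barrier moves by +6.1 kcal/mol and the hydrogen member's by +5.5 kcal/mol; with its sign, as the hydrogen member's barrier less the tert-butyl member's, the gap reads -1.6 kcal/mol and then -2.2 kcal/mol: a move of 0.6 kcal/mol. For the 397 pairs counted in this class, which 293 reactions make up, by size, the median move is 5.1 kcal/mol for a barrier and 0.5 kcal/mol for a gap, and eight gaps of ten move by 1.2 kcal/mol or less; 225 of the pairs have a gap that is called at B3LYP-D3(BJ)/def2-SVP: at B3LYP-D3(BJ)/def2-TZVP the order is kept in 183 of these, turned round in none and too close to call in 42; the count takes in this pair too. When a further pair of the class is taken up, take the gap at B3LYP-D3(BJ)/def2-SVP as the estimate of the gap at B3LYP-D3(BJ)/def2-TZVP, usually to within 1.2 kcal/mol; the barriers themselves move at least twice as far: 5.1 kcal/mol in the median against 0.5 kcal/mol; these numbers are on the change of level alone, not on how true either level is. This pair's own move of the gap, 0.6 kcal/mol, lies within the 1.2 kcal/mol that covers eight cases of ten; and the order stands: the lower barrier is the hydrogen member's at B3LYP-D3(BJ)/def2-SVP and at B3LYP-D3(BJ)/def2-TZVP.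

How often such an estimate holds was counted on some computed cases of the class; for further cases it may hold less often.

The barriers are better taken from ωB97M-V/def2-TZVP, which on the same geometries gives 35.8 kcal/mol for the tert-butyl member and 33.4 kcal/mol for the hydrogen member.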